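A benzene ring carrying a methyl group, a piperidine ring, an oxadiazole ring and a pyridine ring make up this molecule: `Cc1ccccc1O[CH2:5][C@H:8]1[CH2:4][N:7]([C:9](CCc2nc(-c3ccccn3)no2)=[O:2])[CH2:3][CH2:1][CH2:6]1`. The benzene ring meets the piperidine through an ether oxygen and the methylene C5, which hangs from C8. At the other end the ring nitrogen N7 is acylated: C9 bears the carbonyl oxygen O2 and leads through an ethylene link to the oxadiazole, which holds the pyridine by a direct bond to the pyridine carbon beside its nitrogen. What happens here is a piperidine ring passing out of its chair. The moving atoms are C8, C4, N7, C3, C1 and C6, the ring itself, and the aryloxymethyl arm on C8 and the amide on N7 are the groups it carries. C4 lies between both substituted ring atoms, and C8 is a stereocentre. The neural network potential OrbMol v2 supplied structures and energies. The drawing leaves several things open. Which chair does the ring start from, with the arm on C8 axial or equatorial? Into what form does it go? Does the ring pucker grow on the way? Does N7 stay planar at the saddle? Does the amide twist about N7-C9 as the ring moves? How much energy does the climb cost, and where does the final form lie against the start? The chair is the one in which C5 on C8 is equatorial. The ring begins as a chair and ends as a boat-like form. The potential mimics ωB97M-V with def2-TZVPD. The total pucker of the ring is 0.55 Å in the chair, 0.56 Å at the top of the barrier and 0.77 Å in the boat-like form. The sum of the three bond angles at N7 reads 359° at the top of the barrier, against about 360° in the chair and about 360° in the boat-like form. The twist about N7-C9 (zero when flat) measures about 0° at the top of the barrier. Barriers start from the first minimum, as gas-phase electronic energy. The path begins with a climb of 4.3 kcal/mol to the saddle point. The barrier rests on a single initial conformer. The boat-like form sits behind a return barrier of 5.9 kcal/mol. Counted from the start, the final form is 1.6 kcal/mol lower. The step stops short of the other chair, which was not calculated.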